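`C[c:9]1[n:5][cH:8][n:7](C)[c:3]1O`

A methyl group sits on C9, a hydroxyl group on the neighbouring C3, and a second methyl group on N7, the ring nitrogen next to C3. The step as drawn is `C[c:9]1[n:5][cH:8][n:7](C)[c:3]1O>>C[C:9]1(/[C:3](O)=[N:7]/C)[N:5]=[CH:8]1`. What is called its class here: steps of two public data sets, computed anew, whose bonds form, break and change in order between the same elements and in the same pattern as this one's. The reactant is an imidazole, neutral as drawn: a five-membered ring that runs from C9 through N5, C8, N7 and C3 back to C9. C8 lies between the two ring nitrogens and carries the one hydrogen on the ring, and N5 bears no substituent. All five ring atoms are reacting atoms, and each of the three substituents stays on the atom that holds it in the reactant. The product is an isomer of the reactant: no atom enters or leaves, and no hydrogen changes its place. One bond breaks and one forms. N7-C8 breaks, so the ring opens between these two atoms. C9 and C8 are both neighbours of N5 in the reactant, so the new bond C9-C8 closes a ring through N5. C3-C9 drops to a single bond, and N7-C3 rises to a double bond. New in the product is a three-membered azirine ring of C9, N5 and C8. C9 bears the methyl group and C3 besides its two ring bonds, and C8 bears its hydrogen and a double bond to N5. Outside the ring, C3 bears the hydroxyl group and a double bond to N7, and N7 bears its methyl group. The geometries come from B3LYP-D3(BJ)/def2-SVP; the barriers, electronic energies in the gas phase, count from the minimum at the reactant end of the path. From M06-2X/def2-TZVP to ωB97M-V/def2-TZVP this step's barrier goes from 94.8 kcal/mol to 94.4 kcal/mol: by -0.4 kcal/mol. That move has a median of -1.0 kcal/mol in its class (52 steps computed alike) and runs from -1.5 kcal/mol to -0.6 kcal/mol in eight of ten: this step lies over the upper end of that span. A next step of this class computed alike: its barrier at M06-2X/def2-TZVP plus the class's median, give or take 0.5 kcal/mol, is what to expect at ωB97M-V/def2-TZVP: it held in eight of ten or more of these steps. On this step itself 94.8 kcal/mol with the median added gives 93.8 kcal/mol, 0.6 kcal/mol from the 94.4 kcal/mol at ωB97M-V/def2-TZVP: outside that allowance; taken as it is, the barrier at M06-2X/def2-TZVP misses that at ωB97M-V/def2-TZVP by 0.4 kcal/mol; this step is itself among the 52 steps counted.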